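Look at what sits on the reacting atoms in `O=C[C:9]#[N+:8][S-:5].CC[C:7]#[C:2]C(=O)OC>>CC[c:7]1[c:9](C=O)[n:8][s:5][c:2]1C(=O)OC`. What do you see on the left? In the first molecule, C9 carries a formyl group and is triply bonded to N8, which bears a formal positive charge, and N8 is bonded to S5, which bears a formal negative charge. In the second molecule, C7 carries an ethyl group and C2 a methyl ester group, and these two carbons share a triple bond. Which bonds are new on the right? Two bonds form, C9-C7 and S5-C2, so a ring of five atoms closes. C9-N8 and C7-C2, both drawn triple on the left, now stand inside that ring. The step drawn here, read from left to right, is a 1,3-dipolar cycloaddition of a nitrile sulfide to an alkyne.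

Where do the structures of the calculation come from? The saddle point and the minima on both sides were optimised at B3LYP-D3(BJ)/def2-SVP, and every other level here is a single point on those geometries. That leaves you three questions. How high is the barrier at the geometry's own level? What does each of the other levels give for this saddle point? And how large is each shift, and in which direction?

Start with the first question. Energies are given in electronic energy at B3LYP-D3(BJ)/def2-SVP in the gas phase, unless something else is named, and a barrier is counted from the separated molecules. The calculation arrives at a barrier of 3.5 kcal/mol in electronic energy above the separated molecules at B3LYP-D3(BJ)/def2-SVP in the gas phase.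

Now go through the single points, level by level. You begin with a barrier of 11.7 kcal/mol in electronic energy above the separated molecules at B3LYP/6-31G(d)//B3LYP-D3(BJ)/def2-SVP in the gas phase. The next entry is a barrier of 6.6 kcal/mol in electronic energy above the separated molecules at B3LYP-D3(BJ)/def2-TZVP//B3LYP-D3(BJ)/def2-SVP in the gas phase. Then comes a barrier of 8.1 kcal/mol in electronic energy above the separated molecules at ωB97X-D/def2-SVP//B3LYP-D3(BJ)/def2-SVP in the gas phase. The series closes with a barrier of 8.1 kcal/mol in electronic energy above the separated molecules at ωB97M-V/def2-TZVP//B3LYP-D3(BJ)/def2-SVP in the gas phase.

And the reaction energy? Take the levels in the same order. The geometry's own level yields a -89.9 kcal/mol reaction energy in electronic energy between the separate, relaxed molecules of the two sides at B3LYP-D3(BJ)/def2-SVP in the gas phase. The first single point yields a -80.9 kcal/mol reaction energy in electronic energy between the separate, relaxed molecules of the two sides at B3LYP/6-31G(d)//B3LYP-D3(BJ)/def2-SVP in the gas phase. Next you find a -85.7 kcal/mol reaction energy in electronic energy between the separate, relaxed molecules of the two sides at B3LYP-D3(BJ)/def2-TZVP//B3LYP-D3(BJ)/def2-SVP in the gas phase. The fourth entry is a -96.6 kcal/mol reaction energy in electronic energy between the separate, relaxed molecules of the two sides at ωB97X-D/def2-SVP//B3LYP-D3(BJ)/def2-SVP in the gas phase. The last entry is a -96.8 kcal/mol reaction energy in electronic energy between the separate, relaxed molecules of the two sides at ωB97M-V/def2-TZVP//B3LYP-D3(BJ)/def2-SVP in the gas phase.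

What remains is the third question, so return to the barrier and set each single point against the geometry's own level. For the first pair, going from B3LYP-D3(BJ)/def2-SVP to B3LYP/6-31G(d)//B3LYP-D3(BJ)/def2-SVP, in electronic energy in the gas phase, raises the barrier, counted from the separated molecules, by 8.3 kcal/mol. For the second pair, going from B3LYP-D3(BJ)/def2-SVP to B3LYP-D3(BJ)/def2-TZVP//B3LYP-D3(BJ)/def2-SVP, in electronic energy in the gas phase, raises the barrier, counted from the separated molecules, by 3.1 kcal/mol. Take the third pair: going from B3LYP-D3(BJ)/def2-SVP to ωB97X-D/def2-SVP//B3LYP-D3(BJ)/def2-SVP, in electronic energy in the gas phase, raises the barrier, counted from the separated molecules, by 4.6 kcal/mol. And for the fourth pair, going from B3LYP-D3(BJ)/def2-SVP to ωB97M-V/def2-TZVP//B3LYP-D3(BJ)/def2-SVP, in electronic energy in the gas phase, raises the barrier, counted from the separated molecules, by 4.6 kcal/mol.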